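The bonds to account for in `N#Cc1cccc([C@@H:6]2[CH2:3][C:7](=O)[O:2]2)c1>>N#Cc1cccc([CH:6]=[CH2:3])c1.O=[C:7]=[O:2]` are C3-C7 and C6-O2, and both break. As drawn, from left to right, this step is a loss of carbon dioxide from a beta-lactone ([2+2] cycloreversion to an alkene). The left side is one molecule, a lactone built on a four-membered ring of O2, C7, C3 and C6. C7 is the carbonyl carbon of that ring, double-bonded to an oxygen outside the ring and single-bonded to the ring oxygen O2. C3 is a methylene carbon between C6 and C7. C6 carries one hydrogen and a benzene ring, and that benzene ring has a cyano group meta to C6. C6 is also the one stereocentre drawn in the lactone. The right side has two molecules. One is a styrene with the cyano group on its benzene ring: C6 is the alkene carbon attached to that ring, and C3 is the methylene end of the alkene. The other is carbon dioxide, made up of C7, O2 and the carbonyl oxygen of the lactone. What is new on the product side sits in two pairs of atoms that were already joined: C3-C6 rises to a double bond, and O2-C7 rises to a double bond. C7 ends up with a double bond to each of its two oxygens. The geometries come from B3LYP-D3(BJ)/def2-SVP and stay the same at both levels; by reaction energy is meant the difference between the separate, relaxed molecules of the two sides; the energies are electronic, in the gas phase. For this step the calculation gives a reaction energy of -11.9 kcal/mol at B3LYP-D3(BJ)/def2-SVP and of -10.3 kcal/mol at ωB97M-V/def2-TZVP; the shift is +1.6 kcal/mol. Within the class, over 172 counted steps, the shift has its median at +1.2 kcal/mol; +0.3 kcal/mol to +1.7 kcal/mol holds eight of ten; this step is among those counted and lies inside that span. For a further step of this class, the reaction energy at ωB97M-V/def2-TZVP is estimated as the one at B3LYP-D3(BJ)/def2-SVP plus 1.2 kcal/mol, give or take 0.9 kcal/mol, that span's farthest reach from its median; what the margin covers is the shift's spread among the counted steps, not the error of either level. For this step the rule yields -11.9 kcal/mol plus 1.2 kcal/mol, that is -10.7 kcal/mol, against -10.3 kcal/mol at ωB97M-V/def2-TZVP, 0.4 kcal/mol away, inside the margin.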